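Which bonds change in `C[Se@@:5]([CH2:3][C:8](Cc1ccccc1)=[CH2:4])=[O:2]>>C[Se:5][O:2][CH2:4][C:8](Cc1ccccc1)=[CH2:3]`, and what sits at the reacting atoms?

The bond C4-O2 has to form, and the bond C3-Se5 has to break. The step drawn here, read from left to right, is a [2,3]-sigmatropic rearrangement of an allylic sulfoxide or selenoxide (the Mislow-Evans type). The reactant is a selenoxide: Se5 carries a methyl group, the oxygen O2 on a double bond, and the methylene carbon C3. As drawn, Se5 is a stereocentre in the reactant. C3 is joined to C8, and C8 carries a benzyl group and a double bond to the methylene end C4. Three further bonds change along with the two named. Se5-O2 drops to a single bond. C4-C8 drops to a single bond as well, and C8-C3 rises to a double bond, which makes C3 the methylene end in the product. That product is a selenenate ester, with O2 as the link between Se5 and C4, and selenium in it is no stereocentre. At the saddle point, the reacting atoms Se5, O2, C4, C8 and C3 form a ring of five atoms. Every structure stays as optimised in the gas phase; a solvent model changes the energy alone; the zero of every barrier is the reactant at its lowest located minimum; barriers are told in electronic energy, at B3LYP-D3(BJ)/def2-SVP. The barrier of this step is 13.0 kcal/mol in the gas phase, 14.1 kcal/mol in a conductor-like polarizable continuum model of toluene; that makes a shift of +1.1 kcal/mol. Looking at all 157 counted steps of this class, the shifts centre on a median of +1.5 kcal/mol, with eight of ten inside +1.0 kcal/mol to +1.8 kcal/mol; this step, itself counted, lies within that span. When a further step of the class is taken up, add 1.5 kcal/mol to the value in the gas phase, and the result estimates that step's barrier in the conductor-like model of toluene; the margin that goes with the estimate is 0.5 kcal/mol (so far does the span reach from its median); no error of a continuum model is in that margin, only the spread of the shift. On the present step 13.0 kcal/mol plus 1.5 kcal/mol comes out at 14.5 kcal/mol; computed in the conductor-like model of toluene, the barrier is 14.1 kcal/mol, and that leaves 0.4 kcal/mol, inside the margin; the barrier in the gas phase, left as it is, lies 1.1 kcal/mol from the value computed in the conductor-like model of toluene.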